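`C/[C:5]([CH3:4])=[CH:9]/[CH-:1][N+:7]#[C:2]c1ccccc1F`

Let us begin with what stands on the board. C2 carries a benzene ring with a fluorine on the ring position next to the point of attachment, and a triple bond joins C2 to N7. N7 bears the formal positive charge and is bonded to C1, the carbon with the formal negative charge. C1 is bonded to C9, which has one hydrogen and a double bond to C5. C5 carries two methyl groups. One of them is C4, and H4 is one of its hydrogens.

Here is the step as drawn: `C/[C:5]([CH3:4])=[CH:9]/[CH-:1][N+:7]#[C:2]c1ccccc1F>>C[C:5](=[CH2:4])/[CH:9]=[CH:1]\[N:7]=[CH:2]\c1ccccc1F`.

As drawn, from left to right, this step is a [1,6] shift of hydrogen from a methyl group, cis to the dipole on the far carbon of the vinyl group, to the nitrile carbon of a C-vinyl nitrile ylide, giving a 2-azatriene.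

Reading the two sides against each other, H4-C2 forms and H4-C4 breaks. C4-C5 rises to a double bond, C9-C1 rises to a double bond, C5-C9 drops to a single bond, and C2-N7 drops from a triple to a double bond. The right-hand side carries no formal charges. The second methyl group on C5 and the fluorinated ring keep their atoms as drawn. Walking from C4 through C5, C9, C1 and N7 to C2, we count six atoms, both ends included, and H4 has to pass from one end of that chain to the other.

Two conventions for what comes: the level is B3LYP-D3(BJ)/def2-SVP in the gas phase, the energies are given in electronic energy and a barrier is counted from the minimum at the reactant end of the path, unless something else is named. Throughout, bond orders are Wiberg bond orders in the IAO basis.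

The atoms to watch are H4 and its two carbons, C4 and C2. In the calculation, once 1% of the stretch of the path in which the bonds change lies behind, the electronic energy at B3LYP-D3(BJ)/def2-SVP in the gas phase has come to 3.9 kcal/mol above the minimum at the reactant end of the path; H4-C2 measures 2.09 Å (bond order 0.05), H4-C4 measures 1.11 Å (0.89).

Where along the stretch does the transition state lie? 61% of the stretch of the path in which the bonds change lies before the transition state.

And how far has the change in bond order come there? The two forming and breaking bonds have made 42% of their change in bond order at the transition state, on average: by that measure (under 40% early, over 60% late) it is central; where it lies on the way, in per cent of the stretch, is another measure.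

How high does the transition state stand? The calculation gives a 9.6 kcal/mol barrier at B3LYP-D3(BJ)/def2-SVP in the gas phase, in electronic energy, above the minimum at the reactant end of the path. Beside it stands a 12.8 kcal/mol barrier at ωB97M-V/def2-TZVP//B3LYP-D3(BJ)/def2-SVP in the gas phase, in electronic energy, above the minimum at the reactant end of the path.

We return to H4 and look again at C2 and C4. Once 95% of the stretch of the path in which the bonds change lies behind, the electronic energy at B3LYP-D3(BJ)/def2-SVP in the gas phase has come to 5.6 kcal/mol below the minimum at the reactant end of the path; H4-C2 measures 1.10 Å (bond order 0.86), H4-C4 measures 1.93 Å (0.05).

At 95% of that stretch the path is not yet at its end: the energy there lies 14.1 kcal/mol above the minimum at the product end of the path. For the whole step, the calculation finds a -19.7 kcal/mol reaction energy at B3LYP-D3(BJ)/def2-SVP in the gas phase, in electronic energy, between the minima at the two ends of the path.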